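The ring of `COC(=O)OC1=C(C#N)C(=O)C(=O)O1` has five atoms, one of them an oxygen. With labels the molecule reads `COC(=O)O[C:4]1=[C:3](C#N)[C:5](=[O:1])[C:7](=[O:10])[O:2]1`. O2 is joined to C7 and C4. C7 carries the carbonyl oxygen O10 and is bonded to C5, which carries the carbonyl oxygen O1, so the two carbonyl carbons are neighbours. C5 is bonded to C3, which bears the cyano group. C3 is doubly bonded to C4, and C4 bears the methoxycarbonyloxy group through an oxygen.

The step as drawn is `COC(=O)O[C:4]1=[C:3](C#N)[C:5](=[O:1])[C:7](=[O:10])[O:2]1>>COC(=O)O[C:4]([C:3](C#N)=[C:5]=[O:1])=[O:2].[C-:7]#[O+:10]`. As drawn, from left to right, this step is a loss of carbon monoxide from a furan-2,3-dione to an alpha-oxoketene. O2-C7 breaks and C7-C5 breaks. C7 and O10 then stand as a separate molecule. O2-C4 rises to a double bond, C5-C3 rises to a double bond, C7-O10 rises to a triple bond, and C3-C4 drops to a single bond.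

What, then, is the barrier of this step? One saddle point can carry several numbers, so the convention comes first. The setting, unless another is named: electronic energy, ωB97M-V/def2-TZVP//B3LYP-D3(BJ)/def2-SVP, the gas phase, with a barrier measured from the reactant at its lowest located minimum. The calculation gives the step a barrier of 17.4 kcal/mol at ωB97M-V/def2-TZVP//B3LYP-D3(BJ)/def2-SVP in the gas phase, in electronic energy, above the reactant at its lowest located minimum.

What becomes of that number when the kind of energy changes? With zero-point energy the step has a barrier of 14.9 kcal/mol at ωB97M-V/def2-TZVP//B3LYP-D3(BJ)/def2-SVP in the gas phase, in electronic energy with zero-point energy, above the reactant at its lowest located minimum. In enthalpy it comes to a barrier of 15.6 kcal/mol at ωB97M-V/def2-TZVP//B3LYP-D3(BJ)/def2-SVP in the gas phase, in enthalpy, above the reactant at its lowest located minimum.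

And in free energy? The free energy of activation is the difference in Gibbs energy between the transition state and the reactant, the quantity that enters the rate constant. For this step the computed value is a barrier of 13.8 kcal/mol at ωB97M-V/def2-TZVP//B3LYP-D3(BJ)/def2-SVP in the gas phase, in free energy (harmonic, 1 atm), above the reactant at its lowest located minimum. Moving the standard state gives a barrier of 13.8 kcal/mol at ωB97M-V/def2-TZVP//B3LYP-D3(BJ)/def2-SVP in the gas phase, in free energy (harmonic, 1 M), above the reactant at its lowest located minimum.

How do the low modes enter? Treated after Grimme, they give a barrier of 14.1 kcal/mol at ωB97M-V/def2-TZVP//B3LYP-D3(BJ)/def2-SVP in the gas phase, in free energy (low modes after Grimme, 1 atm), above the reactant at its lowest located minimum. With the other standard state the step has a barrier of 14.1 kcal/mol at ωB97M-V/def2-TZVP//B3LYP-D3(BJ)/def2-SVP in the gas phase, in free energy (low modes after Grimme, 1 M), above the reactant at its lowest located minimum.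

What happens when the geometries stay and the level of theory changes? Keeping the structures of the saddle point and of the minima on both sides as B3LYP-D3(BJ)/def2-SVP gave them, the barrier in electronic energy above the reactant at its lowest located minimum in the gas phase is 18.8 kcal/mol at B3LYP-D3(BJ)/def2-SVP, 17.4 kcal/mol at B3LYP-D3(BJ)/6-31G(d), 15.4 kcal/mol at B3LYP-D3(BJ)/def2-TZVP, 18.5 kcal/mol at ωB97X-D/6-311+G(d,p) and 17.4 kcal/mol at ωB97M-V/def2-TZVP.

How far does each level stand from the one that gave the geometries? With B3LYP-D3(BJ)/def2-SVP as the reference, B3LYP-D3(BJ)/6-31G(d)//B3LYP-D3(BJ)/def2-SVP gives a barrier, counted from the reactant at its lowest located minimum, that is 1.4 kcal/mol lower, in electronic energy in the gas phase. With B3LYP-D3(BJ)/def2-SVP as the reference, B3LYP-D3(BJ)/def2-TZVP//B3LYP-D3(BJ)/def2-SVP gives a barrier, counted from the reactant at its lowest located minimum, that is 3.4 kcal/mol lower, in electronic energy in the gas phase. With B3LYP-D3(BJ)/def2-SVP as the reference, ωB97X-D/6-311+G(d,p)//B3LYP-D3(BJ)/def2-SVP moves the barrier, counted from the reactant at its lowest located minimum, by no more than 0.3 kcal/mol, in electronic energy in the gas phase: the two values count as about the same.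

Where does the step lead? The reaction has a reaction energy of 10.1 kcal/mol at B3LYP-D3(BJ)/def2-SVP in the gas phase, in electronic energy, between the minima at the two ends of the path. The reaction has a reaction energy of 3.0 kcal/mol at ωB97M-V/def2-TZVP//B3LYP-D3(BJ)/def2-SVP in the gas phase, in electronic energy, between the minima at the two ends of the path.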